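`N#Cc1cccc(/[CH:8]=[CH:2]\[CH:3]=[CH:5]/[CH:1]=[CH2:9])c1>>N#Cc1cccc([C@@H:8]2[CH2:9][CH:1]=[CH:5][CH:3]=[CH:2]2)c1`

`CNC(=O)/[CH:8]=[CH:2]\[CH:3]=[CH:5]/[CH:1]=[CH2:9]>>CNC(=O)[C@@H:8]1[CH2:9][CH:1]=[CH:5][CH:3]=[CH:2]1`

The two reactions drawn here belong to one class: read from left to right, each is a 6 pi electrocyclic ring closure.

One thing separates the two starting materials: the group on C8. In the 3-cyanophenyl member that carbon carries a benzene ring with a cyano group on it; in the methylcarbamoyl member it carries a carbonyl carbon bonded to oxygen and to a nitrogen that bears a methyl group. The rest is identical in both: an open chain of six carbons, running C8, C2, C3, C5, C1, C9, with three double bonds along it and a methylene end at C9. The new bond is C9-C8, which joins the two ends of the chain, so a ring closes. No bond breaks. In the same step C2-C8, C5-C3 and C9-C1 each drop to a single bond, while C1-C5 and C3-C2 each rise to a double bond. The changed group sits directly on C8, an atom that gains a bond, and its own atoms stay outside the ring. Each product is a six-membered carbon ring with two double bonds. C9 is now a ring methylene, and C8 a saturated ring carbon holding one hydrogen and the group.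

Both members' barriers are counted from the reactant at its lowest located minimum; at 1.0 kcal/mol or less a gap counts as too close to call; the geometries come from B3LYP-D3(BJ)/def2-SVP for both levels; the barriers are told in electronic energy, in the gas phase.

At M06-2X/def2-TZVP one finds a barrier of 33.2 kcal/mol for the 3-cyanophenyl member and of 30.6 kcal/mol for the methylcarbamoyl member; the methylcarbamoyl member's is the lower by 2.6 kcal/mol.

The barriers at ωB97M-V/def2-TZVP are 32.3 kcal/mol for the 3-cyanophenyl member and 30.1 kcal/mol for the methylcarbamoyl member: the methylcarbamoyl member has the lower one, by 2.2 kcal/mol.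

The 3-cyanophenyl member's barrier moves by -0.9 kcal/mol from M06-2X/def2-TZVP to ωB97M-V/def2-TZVP, the methylcarbamoyl member's by -0.5 kcal/mol; the gap, the methylcarbamoyl member's barrier less the 3-cyanophenyl member's, goes from -2.6 kcal/mol to -2.2 kcal/mol: a move of 0.4 kcal/mol.

Over 108 counted pairs, made of 88 reactions of this class, by size, the median move is 0.2 kcal/mol for a barrier and 0.3 kcal/mol for a gap, and eight gaps of ten move by 0.4 kcal/mol or less; 64 of the pairs have a gap that is called at M06-2X/def2-TZVP: at ωB97M-V/def2-TZVP the order is kept in 50 of these, turned round in none and too close to call in 14; this pair is among those counted.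

As for a further pair of this class, the gap at ωB97M-V/def2-TZVP is estimated as the gap at M06-2X/def2-TZVP, plus or minus 0.4 kcal/mol in eight cases of ten; a single barrier moves no further here than a gap: 0.2 kcal/mol in the median against 0.3 kcal/mol; what is counted is how the change of level carries through a pair, not the error of either level.

Worked on this pair: a move of 0.4 kcal/mol, within the 0.4 kcal/mol that eight of ten keep; and the order stands: the lower barrier is the methylcarbamoyl member's at M06-2X/def2-TZVP and at ωB97M-V/def2-TZVP.

How often such an estimate holds was counted on some computed cases of the class; for further cases it may hold less often.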